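`C1C[C:4]([CH3:8])=[C:3]([C:5](C2CC2)=[O:9])C1>>C1C[C:4](=[CH2:8])/[C:3](=[C:5](/C2CC2)[OH:9])C1`

`Fc1cc(F)cc([C:5]([C:3]2=[C:4]([CH3:8])CCC2)=[O:9])c1>>Fc1cc(F)cc(/[C:5](=[C:3]2\CCC[C:4]2=[CH2:8])[OH:9])c1`

Each of the two reactions drawn here, read from left to right, is a [1,5] sigmatropic shift of hydrogen from a methyl group, cis to the carbonyl group, to the oxygen of an enone or enal, giving a dienol.

Same in both: a five-membered carbocycle with one ring double bond, C4-C3. C4 carries the methyl carbon C8, and C3 carries the carbonyl carbon C5, which is double-bonded to O9. Each reactant is a cyclopentene bearing a methyl group and, on the neighbouring alkene carbon, a ketone. The three remaining ring carbons are methylene groups and take no part in the drawn changes.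

Bond changes, the same for both members: H8-C8 breaks and H8-O9 forms, with H8 passing from the methyl carbon to the carbonyl oxygen. Along the chain of atoms C8, C4, C3, C5, O9, C8-C4 rises to a double bond, C4-C3 drops to a single bond, C3-C5 rises to a double bond and C5-O9 drops to a single bond.

The one change is the group on C5. The cyclopropyl member has a three-membered carbocycle there. The 3,5-difluorophenyl member has a benzene ring with two fluorine atoms, each on a ring carbon two bonds away from the carbon attached to C5. Either group is bonded directly to C5, a reacting atom whose bonds to C3 and O9 both change. The bonds inside the group are drawn alike on both sides.

Each product is a dienol. Its ring has two exocyclic double bonds on neighbouring carbons, C4 to the methylene end C8 and C3 to C5. C5 holds the hydroxyl group, O9 with the former H8, beside the cyclopropyl or 3,5-difluorophenyl group.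

No lower barrier is named where the two lie within 1.0 kcal/mol; either member's barrier starts from the reactant at its lowest located minimum; both media use one set of geometries, optimised in the gas phase; the kind of energy and the level stay the same throughout: electronic energy, at B3LYP-D3(BJ)/def2-SVP.

In the gas phase one finds a barrier of 29.6 kcal/mol for the cyclopropyl member and of 28.0 kcal/mol for the 3,5-difluorophenyl member: the 3,5-difluorophenyl member has the lower barrier, by 1.6 kcal/mol.

In a conductor-like polarizable continuum model of toluene, the cyclopropyl member has a barrier of 30.2 kcal/mol and the 3,5-difluorophenyl member one of 28.7 kcal/mol: the 3,5-difluorophenyl member has the lower barrier, by 1.5 kcal/mol.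

The cyclopropyl member's barrier moves by +0.6 kcal/mol from the gas phase to the conductor-like model of toluene, the 3,5-difluorophenyl member's by +0.7 kcal/mol; the gap between the two, counted as the 3,5-difluorophenyl member's barrier less the cyclopropyl member's, changes from -1.6 kcal/mol to -1.5 kcal/mol, by 0.1 kcal/mol.

For the 199 pairs counted in this class, which 138 reactions make up, the sizes of the moves have these medians: 0.6 kcal/mol for a barrier, 0.1 kcal/mol for a gap; for eight of ten gaps the move is 0.3 kcal/mol or less; taken over the 77 pairs whose gap is called in the gas phase: the same order in the conductor-like model of toluene in 69, the other order in none, too close to call in 8; this pair is one of those counted.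

For a further pair of this class, the estimate of the gap in the conductor-like model of toluene is the gap in the gas phase, to within 0.3 kcal/mol in eight cases of ten; a barrier by itself moves by 0.6 kcal/mol in the median, at least twice as far as a gap (0.1 kcal/mol); the 0.3 kcal/mol comes from the spread of the gaps' moves and says nothing of the error of the continuum model.

Worked on this pair: a move of 0.1 kcal/mol, within the allowance of 0.3 kcal/mol; the 3,5-difluorophenyl member has the lower barrier in the gas phase and in the conductor-like model of toluene alike: the order holds.

How often such an estimate holds was counted on some computed cases of the class; for further cases it may hold less often.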